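Student: How high is the barrier for splitting this oxazoline ring into an ylide and formaldehyde, and how well could one guess it from the drawing alone?

A good place to start is what the forecaster could see, and what stayed hidden. It had the drawn structures, the list of bonds that change, the method and the medium. It had no energy, no distance and no bond order from the calculation. What follows is first its reasoning, then the numbers, then the verdicts item by item.

The ring is `C[C:3]1=[N:5][CH2:2][CH2:4][O:1]1`, a ring of five atoms: O1, C3, N5, C2 and C4, with a methyl group on C3. The products are `C[C-:3]=[N+:5]=[CH2:2]` and `[O:1]=[CH2:4]`. Reading the drawings, C3-O1 breaks and C2-C4 breaks. That frees the fragment made of C4 and O1 as formaldehyde, where C4-O1 rises to a double bond. The other three ring atoms stay linked, and N5-C2 rises to a double bond, with a formal negative charge on C3 and a formal positive charge on N5. No hydrogen moves. The reacting atoms at the transition state form a ring of five atoms, the same five that make up the starting ring.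

Now the forecast. The forecaster reasoned that the energy would be governed by the fragments, since the ylide should be a high-energy species. It expected the reverse step, the addition of the ylide to the carbonyl group, to cost almost nothing. The forecaster concluded that the barrier of the splitting should then be close to the reaction energy. It argued that two single bonds of the ring would be given up for one carbonyl pi bond and some extra bonding inside the ylide, and that this would leave a deficit. The forecaster thought that the methyl group would help the carbanion-like end only weakly, and it expected no help from the formaldehyde side. From this it guessed its barrier.

On the place of the transition state, the forecaster reasoned that an easy reverse addition should put the saddle point close to the separated fragments, so both ring bonds would already be long there. On the two distances, the forecaster held that the methylene carbon C2 would be the strongly bonding end toward the carbonyl carbon. It therefore expected C2-C4 to hold on with the shorter distance, and it expected C3-O1 to be stretched somewhat further.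

Then the calculation. The starting geometry has C3-O1 measuring 1.36 Å at the reactant end of the path and C2-C4 measuring 1.55 Å. The saddle point shows C3-O1 at 2.42 Å and C2-C4 at 2.38 Å at the transition state. For what these distances carry in bonding a convention is needed: the charges are IAO charges and the bond orders are of Wiberg's kind, in the IAO basis, at B3LYP-D3(BJ)/def2-SVP. With that, the calculation gives a C3-O1 bond order of 0.12 at the transition state and a C2-C4 bond order of 0.28. The formaldehyde fragment shows a C4-O1 bond order of 1.72, and the ylide fragment shows a C3-N5 bond order of 2.31 and an N5-C2 bond order of 1.29. As for progress along the path, on average the two breaking bonds stand at 83% of their change in bond order.

The charges can be followed at both ends of the broken ring. On the oxygen the calculation gives -0.36 e on O1 at the reactant end of the path and -0.45 e on O1 at the transition state. On the methylene carbon of the ylide it gives -0.15 e on C2 at the reactant end of the path and -0.35 e on C2 at the transition state.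

Now your question on the height can be taken up. A word on the convention: the level is M06-2X/def2-TZVP//B3LYP-D3(BJ)/def2-SVP in the gas phase and the energies are given in electronic energy, unless something else is named; a barrier is counted from the minimum at the reactant end of the path. The calculation gives a barrier of 75.2 kcal/mol in electronic energy above the minimum at the reactant end of the path at M06-2X/def2-TZVP//B3LYP-D3(BJ)/def2-SVP in the gas phase. Beside it stands a reaction energy of 73.6 kcal/mol in electronic energy between the minima at the two ends of the path at M06-2X/def2-TZVP//B3LYP-D3(BJ)/def2-SVP in the gas phase.

That leaves the verdicts, guess by guess. On the height of the climb: the blind forecast of 60.0 kcal/mol for the barrier in electronic energy above the minimum at the reactant end of the path at M06-2X/def2-TZVP//B3LYP-D3(BJ)/def2-SVP in the gas phase came out 15.2 kcal/mol too low. On the place of the saddle point along the path: the blind forecast that the transition state would be late holds: this is a late transition state. On the carbon-oxygen distance: the blind forecast of 2.30 Å for C3-O1 at the transition state came out 0.12 Å too short, which counts as a hit. On the carbon-carbon distance: the forecast of 2.10 Å for C2-C4 came out 0.28 Å too short.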